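`N(C(=O)n1c(oc2c1C[N:8](CC2)C)=O)CCCCc1ccccc1.[Br:2][CH2:6]C=C`

N8 is a ring nitrogen carrying a methyl group and two ring methylene carbons, while C6 is a methylene carbon with Br2 on one side and a vinyl group on the other: `N(C(=O)n1c(oc2c1C[N:8](CC2)C)=O)CCCCc1ccccc1.[Br:2][CH2:6]C=C>>C=C[CH2:6][N@@+:8]1(C)CCc2oc(=O)n(C(=O)NCCCCc3ccccc3)c2C1.[Br-:2]`. N8 bears three carbons and has a hydrogen on none of its bonds. In kind, the step is a displacement of halide from an alkyl halide by a tertiary amine. Between the two sides of the arrow, N8-C6 forms and C6-Br2 breaks. In the product N8 bears four carbons and a positive charge, and Br2 stands alone as bromide. The fused ring with its carbonyl group, and the chain ending in a phenyl ring on the ring's other nitrogen, hold none of the bonds that change.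

That leaves several open questions. How long are the two reacting bonds at the saddle point? How far has each one changed there? Does N8 face C6 from the side opposite Br2? Which partner gives up electrons? And how large is the barrier?

For the bond that goes, the calculated structures give C6-Br2 at 1.96 Å at the start of the path. The two reacting bonds then stand at N8-C6 at 1.96 Å and C6-Br2 at 2.57 Å at the transition state. In the product, the new bond comes to N8-C6 at 1.52 Å at the end of the path.

Now for how far each bond has changed. For this question, bond orders (Wiberg) and charges are those of GFN2-xTB. The computation gives a bond order of 0.35 for N8-C6 in the transition structure and a bond order of 0.45 for C6-Br2.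

What about the geometry around C6? The three atoms involved make an angle N8-C6-Br2 of 164° at the saddle point.

And the electrons? The substrate has given up charge at the transition state, and the allyl bromide has taken up charge at the transition state.

The height of the step comes next. The source of both energies and geometries is a neural network potential, OrbMol v2. For the energies, values are gas-phase free energy (low modes treated after Grimme, 1 atm and 298 K), counted from the two partners' complex, except where stated. This step carries a 28.9 kcal/mol barrier. The path was traced from one starting conformer. The potential was trained to match ωB97M-V in def2-TZVPD.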